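Start with the groups at the reacting atoms in `[CH:3]#[CH:8].COC(OC)[S:7][OH:9]>>COC(OC)[S@@:7]([CH:8]=[CH2:3])=[O:9]`. As drawn, from left to right, this step is a syn addition of a sulfenic acid to an alkyne over five centres, giving the vinyl sulfoxide. What do you see on the alkyne? C3 and C8 are joined by a triple bond, and each bears one hydrogen. And on the other molecule, the sulfenic acid? Its sulfur, S7, bears O9 and a carbon carrying two methoxy groups and one hydrogen, while O9 bears H9. Which bonds change? Two bonds form and one breaks: C8-S7 and C3-H9 form, and O9-H9 breaks. In the product you find C3-C8 as a double bond, C8 bearing S7 and one hydrogen, C3 bearing the former H9 and its own hydrogen, and S7 bearing O9 as a doubly bonded oxygen. The geometries come from B3LYP-D3(BJ)/def2-SVP; the barriers, electronic energies in the gas phase, count from the separated molecules. This step's barrier is 13.4 kcal/mol at M06-2X/def2-TZVP and 13.0 kcal/mol at ωB97M-V/def2-TZVP: it moves by -0.4 kcal/mol. In its class 338 steps are computed alike, median move -0.6 kcal/mol; eight of ten moves range from -1.1 kcal/mol to -0.3 kcal/mol: this step lies inside that span. What carries over to a next step computed alike is the barrier at M06-2X/def2-TZVP plus the class's median, with an allowance of 0.5 kcal/mol, as an estimate of the barrier at ωB97M-V/def2-TZVP: for eight of ten or more of the counted steps the allowance was enough. Taken as it is, this step's barrier at M06-2X/def2-TZVP misses the one at ωB97M-V/def2-TZVP by 0.4 kcal/mol; the median puts the sum at 12.8 kcal/mol, a distance of 0.2 kcal/mol: within the allowance. This step belongs to the 338 steps counted.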